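How far, and which way, is the barrier of `COC(=O)C[C:5]#[N+:6][S-:9].C[CH:4]=[CH2:7]>>COC(=O)C[C:5]1=[N:6][S:9][C@H:4](C)[CH2:7]1` corrected, and what margin is to be kept on a further reaction of this kind?

As drawn, from left to right, this step is a 1,3-dipolar cycloaddition of a nitrile sulfide to an alkene.

The bonds to be made are C5-C7 and S9-C4. No bond has to be broken outright. Two bonds keep their atoms and change their order: C5-N6 is a triple bond in the nitrile sulfide and a double bond in the product, and C7-C4 drops to a single bond.

The nitrile sulfide `COC(=O)C[C:5]#[N+:6][S-:9]` is an open chain. C5 is joined to N6 by the triple bond, and N6 is joined to S9 by a single bond. As drawn, N6 carries a formal positive charge and S9 a formal negative charge. The reacting unit therefore has three atoms, with C5 and S9 at its two ends and N6 in the middle. C5 also bears a methylene group, and this methylene group carries the methyl ester group, which takes no part in the bond changes.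

The alkene `[CH2:7]=[CH:4]C` is propene, with its double bond between C4 and C7. C4 bears a methyl group and one hydrogen, and C7 is a methylene end with two hydrogens.

The pairing as drawn joins the sulfur end of the chain to the methyl-bearing carbon and the carbon end of the chain to the methylene end of the alkene. The product `COC(=O)C[C:5]1=[N:6][S:9][C@H:4](C)[CH2:7]1` contains a new five-membered ring of C5, N6, S9, C4 and C7, and it carries no formal charges. C4 is now a stereocentre, bearing the methyl group, one hydrogen, S9 and C7.

In this class two molecules meet at the saddle point; level, geometries and harmonic frequencies: B3LYP-D3(BJ)/def2-SVP; ideal gases, 298.15 K, 1 atm each; barriers count from the separated molecules.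

The Gibbs free energy of activation is the electronic barrier plus the changes in zero-point energy and thermal enthalpy, plus the entropy term, which is minus the temperature times the change in entropy.

This reaction's barrier: 4.7 kcal/mol in electronic energy, 17.3 kcal/mol in free energy; the correction is +12.6 kcal/mol.

By itself the entropy term is +12.0 kcal/mol: two molecules that moved freely are one unit at the saddle point, and that motion is now vibration.

Over 491 counted reactions of the class: a median of +13.3 kcal/mol, +12.2 kcal/mol to +14.8 kcal/mol for four in five; here it lies inside that range.

A margin of 1.5 kcal/mol around the electronic barrier plus 13.3 kcal/mol took in at least four in five of these reactions: keep it for a further reaction.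

Here: 18.0 kcal/mol by the sum, 17.3 kcal/mol by the calculation: 0.7 kcal/mol apart, inside the margin.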